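`C[C@@:5]1(c2ccc(C(F)(F)F)cc2)[CH:9]=[CH:7][CH2:2][S:3]1(=O)=O`

The reactant is a five-membered ring that holds one sulfur atom. Its ring runs through C5, C9, C7, C2 and S3. C5 carries two groups besides its ring bonds: a methyl group and a phenyl ring with a trifluoromethyl group at its para position. On the other side of S3 stands C2, a plain methylene carbon with nothing on it but hydrogen. S3 itself carries two oxygen atoms, doubly bound as drawn, and stands between C5 and C2. C9 and C7 each carry one hydrogen and share the ring double bond, with C9 next to C5 and C7 next to C2. All the substitution on carbon therefore sits on the C5 side of the ring.

The step as drawn is `C[C@@:5]1(c2ccc(C(F)(F)F)cc2)[CH:9]=[CH:7][CH2:2][S:3]1(=O)=O>>C/[C:5](c1ccc(C(F)(F)F)cc1)=[CH:9]/[CH:7]=[CH2:2].O=[S:3]=O`. As drawn, from left to right, this step is a cheletropic loss of sulfur dioxide from a 3-sulfolene to a diene.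

Reading the two sides against each other, C5-S3 and C2-S3 both break, and S3 leaves with its two oxygen atoms. C5-C9 rises to a double bond, C7-C2 rises to a double bond, and C9-C7 drops to a single bond. The carbon chain that remains runs from C5 through C9 and C7 to C2, with the aryl ring and the methyl group still on C5.

From the structures one would expect C5 and C2 to behave differently. The forecaster reasoned that stretching C5-S3 would develop partial radical or cationic character at C5, and that the aryl ring would delocalize it. It concluded that C5-S3 would be the weaker bond and would lengthen first, while C2-S3 should lag. The forecaster expected this difference to be pronounced enough for a path in two stages, with C5-S3 essentially gone before C2-S3 finished breaking. As for the height, two sigma bonds would have to stretch and the ring would have to flatten, and that should cost energy. The forecaster reasoned that the aryl and methyl groups at C5 would lower the barrier somewhat by stabilizing the developing character at that carbon. It assumed that the electronic energy change would be uphill, and it inferred from this that the transition state should be late. The forecaster also expected both carbon-sulfur distances to be extended at that point.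

The path can now be followed, and the things to watch are the two carbon-sulfur distances and their bond orders. What follows is electronic energy at B3LYP-D3(BJ)/def2-SVP in the gas phase wherever nothing else is named, with each barrier counted from the minimum at the reactant end of the path. The bond orders are of Wiberg's kind, in the IAO basis and the charges are IAO charges.

Look at S3 and the two carbon atoms bound to it. At 3% of the stretch of the path in which the bonds change the electronic energy at B3LYP-D3(BJ)/def2-SVP in the gas phase is 4.1 kcal/mol above the minimum at the reactant end of the path, with C5-S3 at 2.01 Å (bond order 0.60), C2-S3 at 1.85 Å (0.73).

How high does the climb reach? The saddle point of the path gives a 17.8 kcal/mol barrier in electronic energy above the minimum at the reactant end of the path at B3LYP-D3(BJ)/def2-SVP in the gas phase. Beside it stands a 31.8 kcal/mol barrier in electronic energy above the minimum at the reactant end of the path at ωB97M-V/def2-TZVP//B3LYP-D3(BJ)/def2-SVP in the gas phase. For the height of this climb, the blind forecast of 31.0 kcal/mol for the barrier in electronic energy above the minimum at the reactant end of the path at B3LYP-D3(BJ)/def2-SVP in the gas phase was 13.2 kcal/mol too high.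

Where on the path does this saddle point stand, and what do the two bonds look like there? The transition state lies at 52% of the stretch of the path in which the bonds change. In the molecule at that saddle point, at 52% of the stretch of the path in which the bonds change the electronic energy at B3LYP-D3(BJ)/def2-SVP in the gas phase is 17.8 kcal/mol above the minimum at the reactant end of the path, with C5-S3 at 2.48 Å (bond order 0.25), C2-S3 at 2.24 Å (0.38). The blind forecast that the transition state would be late does not hold: judged by how far the bond changes have come, the transition state is central.

Do C5-S3 and C2-S3 change together or one after the other? C5-S3 is half changed at 41% of the stretch of the path in which the bonds change. C2-S3 is half changed at 53% of that stretch. The blind forecast that C5-S3 would change before C2-S3 along the path has the numbers leaning in its favor: they put C5-S3 ahead, though not by enough on every measure for a firm call.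

Past the saddle point the same two contacts remain the ones to read. At 97% of the stretch of the path in which the bonds change the electronic energy at B3LYP-D3(BJ)/def2-SVP in the gas phase is 8.0 kcal/mol above the minimum at the reactant end of the path, with C5-S3 at 2.83 Å (bond order 0.05), C2-S3 at 2.81 Å (0.07). At 97% of that stretch the path is not yet at its end: the energy there lies 9.2 kcal/mol above the minimum at the product end of the path. For the whole step the calculation gives a -1.2 kcal/mol reaction energy in electronic energy between the minima at the two ends of the path at B3LYP-D3(BJ)/def2-SVP in the gas phase. The blind forecast that the path would run in two stages does not hold: the path runs in one stage. B3LYP-D3(BJ)/def2-SVP puts this step's reaction energy too low: on the same geometries ωB97M-V/def2-TZVP gives +10.2 kcal/mol. In electronic energy the step is therefore uphill, not downhill.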